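Begin at the reactant end of the path, before any bond has started to change. The whole step as drawn is `C/[C:6](=[N:4]\c1cccc(F)c1)[O:7][c:9]1ccccc1>>C[C:6]([N:4](c1cccc(F)c1)[c:9]1ccccc1)=[O:7]`. As drawn, from left to right, this step is a Chapman rearrangement.

Note to self: go through the left side atom by atom. The reactant, `C/[C:6](=[N:4]\c1cccc(F)c1)[O:7][c:9]1ccccc1`, is an open-chain aryl imidate, and C6 is its hub. C6 has three neighbours: a methyl group, O7 by a single bond and N4 by a double bond. N4 carries a fluorophenyl ring, with the fluorine meta to the ring carbon bonded to N4. Both ring positions next to that carbon hold hydrogen. O7 carries a plain phenyl ring through C9. So C9 is a ring carbon bonded to O7 and to two further ring carbons, and each of those two holds a hydrogen. This ring has no substituent at all.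

Now the right side. The product, `C[C:6](=[O:7])[N:4]([c:9]1ccccc1)c1cccc(F)c1`, is a tertiary amide. C6 still carries its methyl group, but it is now a carbonyl carbon, double-bonded to O7 and single-bonded to N4. N4 has three carbon neighbours: C6, C9 and the fluorophenyl ring carbon. O7 has C6 as its one neighbour.

Comparing the two sides gives the bond changes. C9-N4 forms. C9-O7 breaks. O7-C6 rises to a double bond. C6-N4 drops to a single bond. That makes one bond formed, one broken and two changing order, and all four of them are among the atoms C6, N4, O7 and C9.

Worth writing down plainly: O7 and N4 are both bonded to C6 in both structures, so the phenyl ring moves between two atoms that share the neighbour C6. The ring goes over whole, attached through C9 at both ends. The methyl group and the fluorine stay where they are, no hydrogen changes partner, and neither structure has a formal charge. Reactant and product are isomers, built from the same atoms.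

The four bonds named above are the ones to watch along the path.

Counted from the minimum at the reactant end of the path, the energies are electronic, at B3LYP-D3(BJ)/def2-SVP in the gas phase; how far a bond has come is measured by the share made of its change in Wiberg bond order from end to end of the path. The step has a barrier of 42.1 kcal/mol and a reaction energy of -15.2 kcal/mol. At the saddle point C9-N4 measures 1.87 Å (bond order 0.48) and C9-O7 measures 1.76 Å (bond order 0.53). On the mean the two forming and breaking bonds have come 46% of their way at the saddle point; the 111 steps of its class computed alike show a median of 46%, eight of ten between 45% and 47%: this step lies at that median. Cut in two at their median reaction energy, -18.7 kcal/mol, these steps stand so: the more downhill half has its saddle points at a median of 46%, the other half at 46%: within a point of each other: in this class the two halves do not part; this step is of the less downhill half. Three classes, computed alike and ordered by their median reaction energies, each with that median and, behind it, the median of how far the bonds have come at its saddle points: a diimide reduction of an alkyne, 68 steps: -89.5 kcal/mol, 15%; this step's class, 111 steps: -18.7 kcal/mol, 46%; a Chugaev elimination, 61 steps: +3.3 kcal/mol, 45%. Eight of ten or more of the steps of this step's class keep within one point of its median; allow for as much on a next step of the class.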